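`[CH:4]#[N+:9][S-:2].CC[C:7](C=O)=[CH2:3]`

What sits on the reacting atoms? C7 carries an ethyl group and an aldehyde group, and a double bond joins it to C3, a methylene end with two hydrogens. In the other molecule, `[CH:4]#[N+:9][S-:2]`, three heavy atoms form a chain. C4 has one hydrogen and a triple bond to N9, and N9 has a single bond to S2. As drawn, N9 bears a formal plus charge and S2 a formal minus charge.

What does the step make of these two molecules? The reaction as drawn is `[CH:4]#[N+:9][S-:2].CC[C:7](C=O)=[CH2:3]>>CC[C@@:7]1(C=O)[CH:4]=[N:9][S:2][CH2:3]1`. Each end of the chain finds a carbon of the double bond: C4 goes to C7, the carbon with the two groups, and S2 goes to C3, the methylene end. Two bonds form, C4-C7 and S2-C3. Two bonds lose order: C7-C3 drops to a single bond, and C4-N9 drops to a double bond.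

What comes out? The product `CC[C@@:7]1(C=O)[CH:4]=[N:9][S:2][CH2:3]1` has a five-membered ring, which runs through C7, C4, N9, S2 and C3. C7 now has four different neighbours: the ethyl group, the aldehyde group, C4 and C3. It is the one stereocentre as drawn. C4 keeps its hydrogen, and S2 sits between N9 and C3 with a single bond to each. The ethyl group and the aldehyde group stay as they were, and none of their bonds is among those that change.

How high is the barrier of this step, and how far does the number depend on where it is evaluated?

Energies are electronic, at B3LYP-D3(BJ)/def2-SVP; the barrier is counted from the complex of the two partners; each number in a solvent rests on single points at the gas-phase geometries and is set against the gas phase; 0.5 kcal/mol or less counts as about the same. The step comes out with a barrier of 8.7 kcal/mol in the gas phase. With the conductor-like model, acetonitrile raises the barrier by 0.3 kcal/mol; toluene raises it by 0.2 kcal/mol: both count as about the same as in the gas phase. With SMD, acetonitrile leaves the barrier unchanged to the tenth of a kcal/mol; toluene raises it by 0.1 kcal/mol: both count as about the same as in the gas phase. Which of the two continuum models is used, the conductor-like one or SMD, moves the barrier by no more than 0.5 kcal/mol for either solvent.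

By charge is meant the IAO charge. The labelled atoms are, as drawn, C4 and N9 of the triple bond, S2 at the end of the chain, and C7 and C3 of the double bond; at them C4-C7 and S2-C3 form, C4-N9 drops to a double bond and C7-C3 drops to a single bond. Signs aside, the labelled atoms bear about as much charge at the transition state as at the reactant end of the path. Of every 100 steps computed alike whose labelled atoms bear about as much charge, signs aside, at the transition state, acetonitrile in the conductor-like model lowers the barrier in 47, leaves it about the same in 35 and raises it in 18: this step is one of the 35 with about the same barrier; in SMD acetonitrile leaves this step's barrier about the same.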